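The step as drawn is `Cl[C:9]([CH:3]=[CH2:4])=[CH2:7].O=C1NC(=O)[CH:2]=[CH:8]1>>O=C1NC(=O)[C@@H:2]2[CH2:7][C:9](Cl)=[CH:3][CH2:4][C@H:8]12`. As drawn, from left to right, this step is a Diels-Alder reaction. In the diene `[CH2:4]=[CH:3][C:9](=[CH2:7])Cl`, a chain of four carbons, chlorine sits on the inner carbon C9 and one hydrogen on the other inner carbon, C3; the reacting ends C7 and C4 are unsubstituted methylene carbons. C9 is drawn double to C7, C3 is drawn double to C4, and C3-C9 is drawn single. In the dienophile `O=C1[CH:8]=[CH:2]C(=O)N1`, a five-membered ring of four carbons and one nitrogen, C8 and C2 are joined by a double bond and each bears one hydrogen. Each of them is also bonded to a carbonyl carbon, and the two carbonyl carbons flank the ring nitrogen. Two bonds form: C4-C8 and C7-C2. C4-C3, C9-C7 and C8-C2 each drop to a single bond, and C3-C9 rises to a double bond. The product has a new six-membered ring, fused to the five-membered ring through C8-C2; C7 and C4 are now ring methylene carbons, and C2 and C8 are stereocentres. At the saddle point the reacting atoms form a ring of six atoms, and the arrangement is endo: the rest of the dienophile's ring, the ring that holds C8 and C2, points towards the diene's two inner carbons, C3 and C9. Measured from the separated molecules, the two barriers share one level, B3LYP-D3(BJ)/def2-SVP, which also gave geometries and harmonic frequencies; each gas counts as ideal, 1 atm, 298.15 K; in this class two molecules meet at the saddle point. A free energy of activation holds more than the electronic barrier: the changes in zero-point energy and thermal enthalpy, and the entropy change times minus the temperature. This step's barrier goes from 6.3 kcal/mol in electronic energy to 20.9 kcal/mol in free energy: by +14.6 kcal/mol. By itself the entropy term is +13.7 kcal/mol: two molecules that moved freely are one unit at the saddle point, and that motion is now vibration. The class is counted over 3,917 steps: their median correction is +15.0 kcal/mol, and four in five of them fall between +14.2 kcal/mol and +15.8 kcal/mol; the step told here lies inside that range. With 15.0 kcal/mol added, the electronic barrier met the barrier in free energy within 0.8 kcal/mol in at least four of five counted steps; the same serves for a further step of the class. This step's own sum, 21.3 kcal/mol, misses the computed 20.9 kcal/mol by 0.4 kcal/mol: inside the margin.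

How often such an estimate holds was counted on some computed cases of the class; for further cases it may hold less often.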